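How high is the barrier when ammonia borane passes two hydrogens to difluoroacetaldehyde, and how far does that figure differ with the surroundings?

Begin with the two structures as drawn: `[BH3-:2][NH3+:8].FC(F)[CH:1]=[O:6]>>[BH2:2][NH2:8].FC(F)[CH2:1][OH:6]`. Take the left side. B2 is joined to N8 and carries three hydrogens, one of them named H2; N8 also carries three hydrogens, one of them named H8. The formal charges are minus on B2 and plus on N8. The other molecule is an aldehyde: C1 is double-bonded to O6 and carries one hydrogen of its own, and its remaining neighbour is a carbon bearing two fluorines and a hydrogen, the difluoromethyl group. That group is the one substituent beside a reacting atom, for B2 and N8 have hydrogens alone besides each other, and O6 has C1 as its single neighbour.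

Now read the right side. The former H2 stands on C1 and the former H8 on O6: the aldehyde has become an alcohol, and C1 bears two hydrogens next to the difluoromethyl group. B2 and N8 have each given up one hydrogen, keep two apiece and stay joined to each other, and their formal charges are gone. So one hydrogen passes from boron to carbon and the other from nitrogen to oxygen. Both leave from neighbouring atoms, B2 and N8, and both arrive on neighbouring atoms, C1 and O6. Two bonds to hydrogen form, two bonds to hydrogen break, and C1-O6 drops to a single bond. Two molecules go in, two come out, and each of the four is neutral overall.

Now for the energy of this step. No structure was relaxed in a solvent: each number there rests on single points at the gas-phase geometries and is set against the gas phase; energies are electronic, at B3LYP-D3(BJ)/def2-SVP, the barrier counted from the complex of the two partners; 0.5 kcal/mol or less counts as about the same. The calculation finds a barrier of 2.6 kcal/mol in the gas phase. In the conductor-like model acetonitrile raises the barrier by 2.7 kcal/mol and toluene raises it by 1.4 kcal/mol. In SMD acetonitrile raises the barrier by 3.9 kcal/mol and toluene raises it by 1.6 kcal/mol. Between the conductor-like model and SMD the barrier differs most for acetonitrile: by 1.2 kcal/mol, SMD's being the higher. Charges are IAO charges. The named atoms are boron B2, nitrogen N8, the aldehyde carbon C1, the aldehyde oxygen O6 and the two hydrogens H2 and H8; at them H8-O6 and H2-C1 form, H8-N8 and B2-H2 break, and C1-O6 drops to a single bond. Signs aside, the named atoms bear about as much charge at the transition state as at the reactant end of the path. In every 100 steps computed alike whose named atoms bear about as much charge, signs aside, at the transition state, acetonitrile in the conductor-like model lowers the barrier in 55, raises it in 12 and leaves it about the same in 33: this step belongs to the 12 with the higher barrier; in SMD acetonitrile raises this step's barrier.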